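On the drawing `C[C:5]([CH3:9])=[CH:8][CH-:10][N+:4]#[C:3]c1ccc(Br)cc1>>C[C:5](=[CH2:9])/[CH:8]=[CH:10]\[N:4]=[CH:3]\c1ccc(Br)cc1`, the groups at the reacting atoms can be read directly: C3 carries a para-bromophenyl group, and C9 is one of two methyl groups on C5. As drawn, from left to right, this step is a [1,6] shift of hydrogen from a methyl group, cis to the dipole on the far carbon of the vinyl group, to the nitrile carbon of a C-vinyl nitrile ylide, giving a 2-azatriene. The reactant `C[C:5]([CH3:9])=[CH:8][CH-:10][N+:4]#[C:3]c1ccc(Br)cc1` is a neutral molecule with separated formal charges: N4 carries the positive charge, and C10, a carbon with one hydrogen, carries the negative charge. N4 is triply bonded to C3 and singly bonded to C10. C10 is joined to C8, and C8 is doubly bonded to C5. The product `[CH2:9]=[C:5](C)/[CH:8]=[CH:10]\[N:4]=[CH:3]\c1ccc(Br)cc1` is drawn uncharged. H9 passes from C9 to C3: the H9-C9 bond breaks and the H9-C3 bond forms. C9-C5 rises to a double bond, C5-C8 drops to a single bond, and C8-C10 rises to a double bond. The triple bond between nitrogen and the nitrile carbon is drawn as a double bond in the product. In the product, C3 bears the former H9 and the para-bromophenyl group. The C8-C10 double bond is drawn cis, with C5 and N4 on one side, and across the carbon-nitrogen double bond the aryl group on C3 stands trans to C10. The geometries are those optimised in the gas phase, and a solvent model enters by single-point energies on them; all barriers rest on electronic energies from B3LYP-D3(BJ)/def2-SVP; each barrier stands above the reactant at its lowest located minimum. From the gas phase to a conductor-like polarizable continuum model of acetonitrile this step's barrier goes from 12.5 kcal/mol to 13.7 kcal/mol; the shift with the change of medium is +1.2 kcal/mol. Looking at all 166 counted steps of this class, eight of ten shifts lie from +0.8 kcal/mol to +1.5 kcal/mol, around a median of +1.2 kcal/mol; this step belongs to those counted and lies within that span. When a further step of the class is taken up, the barrier in the conductor-like model of acetonitrile is estimated as the one in the gas phase plus 1.2 kcal/mol; that estimate has a margin of 0.4 kcal/mol, the span's greatest distance from the median; the margin tells how well the one medium's barrier can stand in for the other's, nothing on the continuum model's accuracy. For the step at hand, 12.5 kcal/mol plus 1.2 kcal/mol gives 13.7 kcal/mol, the very value computed in the conductor-like model of acetonitrile, to the tenth; with nothing added the gap would be 1.2 kcal/mol.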